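I start where the forecaster started. The forecaster pictured one ring closure in which both new carbon-carbon bonds would be made. The drawn structures show what is needed. Partner A is `[CH2:1]=[CH:6][CH:8]=[CH2:4]`, which bears C1, C4, C6 and C8, and partner B is `[CH2:7]=[CH:3]C(=O)OCC#N`, which bears C3 and C7. C1-C7 forms. C4-C3 forms. That closes a ring of six carbons. In the drawing, C6-C8 rises to a double bond, and C1-C6, C4-C8 and C3-C7 drop to single bonds. C3 carries the ester group. C7 is a bare methylene end. The cyano group sits further out, on the alcohol side of the ester.

Now the reasoning toward the barrier. The forecaster reasoned that the ester group, conjugated with the double bond, would make the alkene poor in electrons. It reasoned that the cyano group would pull a further share of density through the oxygen. The climb was therefore expected to be slightly below that of an alkene lacking such a group. The forecaster thought that the exo arrangement would place the barrier a little above the endo one.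

Next the two lengths. The forecaster argued that the empty orbital of the alkene should have its largest coefficient on C7. The bond to C7 was expected to be the more advanced of the two at the saddle point. The bond to the ester-bearing C3 was expected to stay the longer one.

Then the position of the saddle point. The forecaster reasoned that both new bonds would still be long there, and that the reactants would be only modestly distorted toward the ring. It concluded that the transition state should come early.

I commit to that list and move on to the calculation. I take geometry before energy. The reacting atoms form a ring of six atoms at the saddle point, exo and with the ester carbonyl group s-cis to the C3-C7 double bond. The vibration along the path appears as a single imaginary frequency of 439i cm-1. I look at the bond to the methylene end, and the optimised structure has C1-C7 measuring 2.09 Å at the transition state. On this distance, the forecast of 2.15 Å for C1-C7 came out 0.06 Å too long, which counts as a hit. I go to the ester-bearing carbon, where the same structure shows C4-C3 measuring 2.49 Å. The forecast of 2.45 Å for C4-C3 came out 0.04 Å too short, which counts as a hit.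

How far have these bonds come? I need a convention here: the bond orders are of Wiberg's kind, in the IAO basis and the charges are IAO charges, at B3LYP-D3(BJ)/def2-SVP. With that fixed, C1-C7 has made 44% of its change in bond order at the transition state, and C4-C3 has made 25% of its change in bond order. Charge moves too: partner A has given up 0.13 e of charge at the transition state. For the pair of bonds, on average the two forming bonds stand at 34% of their change in bond order at the transition state. Where the saddle point lies on the path: the blind forecast that the transition state would be early holds: the saddle point is early.

Now the energy. I fix the convention once: energies are given in electronic energy at B3LYP-D3(BJ)/def2-TZVP//B3LYP-D3(BJ)/def2-SVP in the gas phase, unless something else is named, and a barrier is counted from the separated molecules. What does bending the two molecules cost? The electronic distortion energy of partner A at B3LYP-D3(BJ)/def2-SVP in the gas phase, 17.9 kcal/mol, is larger than that of partner B, 9.3 kcal/mol. Against that cost stands an electronic interaction energy of -18.3 kcal/mol between the two distorted partners at the transition state at B3LYP-D3(BJ)/def2-SVP in the gas phase. The far side of the path is marked by a reaction energy of -38.9 kcal/mol in electronic energy between the separate, relaxed molecules of the two sides at B3LYP-D3(BJ)/def2-TZVP//B3LYP-D3(BJ)/def2-SVP in the gas phase. The geometry level alone yields a barrier in electronic energy above the separated molecules at B3LYP-D3(BJ)/def2-SVP in the gas phase that comes to 9.0 kcal/mol. How high is the climb with the other basis? The calculation gives a barrier in electronic energy above the separated molecules at B3LYP-D3(BJ)/def2-TZVP//B3LYP-D3(BJ)/def2-SVP in the gas phase that comes to 12.5 kcal/mol. As to that height, the blind forecast of 16.5 kcal/mol for the barrier in electronic energy above the separated molecules at B3LYP-D3(BJ)/def2-TZVP//B3LYP-D3(BJ)/def2-SVP in the gas phase came out 4.0 kcal/mol too high. With the geometries unchanged, a better level, ωB97M-V/def2-TZVP, gives this step a barrier of 15.8 kcal/mol and a reaction energy of -47.2 kcal/mol.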